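The bonds to be made and broken carry their atom labels in the reaction `C[C@@H:2](N)C[C:3](O)=[C:8]=O>>C[C@@:2]1(N)C[C@:3]1(O)[CH:8]=O`. Sorted by what happens to the bonds, this step stands with steps that start from one molecule, from a public data set, recomputed at one level, in which likewise a carbon-carbon bond forms, a carbon-hydrogen bond forms, a carbon-hydrogen bond breaks and a carbon-carbon double bond becomes a single bond. Membership goes by the changing bonds and by which of them share an atom, not by what else the molecule bears; the largest member has 9 non-hydrogen atoms. The reactant is a ketene built on an open chain of five carbon atoms. C8 is the carbonyl carbon of the ketene unit, with double bonds to C3 and to its oxygen and with no hydrogen of its own. C3 bears a hydroxyl group and a methylene group. That methylene group links C3 to C2, a stereocentre that carries a methyl group, an amino group and H2. C2 and C3 are thus separated by one carbon atom in the reactant. Two bonds form in the step, C2-C3 and C8-H2, and one breaks, C2-H2, while C3-C8 drops to a single bond. The atoms C2, C3, C8 and H2 make up a ring of four atoms at the saddle point. The product holds a new ring of three carbon atoms: C2, C3 and the methylene carbon. On this ring C2 bears the methyl and amino groups, and C3 bears the hydroxyl group and a formyl group, whose carbon is C8, now carrying the former H2. C2 and C3 are both stereocentres as drawn in the product. The two barriers told here count from the minimum at the reactant end of the path; in this class one molecule passes through the saddle point; all at B3LYP-D3(BJ)/def2-SVP, geometries and harmonic frequencies too, as an ideal gas at 298.15 K and 1 atm. From electronic to Gibbs free energy a barrier adds three changes: zero-point energy, thermal enthalpy, and entropy times minus the temperature. In electronic energy the barrier is 24.4 kcal/mol, in free energy 23.4 kcal/mol: this step's correction comes to -1.0 kcal/mol. 53 steps counted for the class: a median correction of -3.0 kcal/mol, four in five between -4.1 kcal/mol and -1.1 kcal/mol; this step's correction lies over that range. An estimate for a further step of the class: its electronic barrier with 3.0 kcal/mol taken off, give or take 1.9 kcal/mol; at least four counted steps in five bear that out. Checked on this step itself: 21.4 kcal/mol from the rule, 23.4 kcal/mol from the calculation, a distance of 2.0 kcal/mol, outside the margin. On the same geometries the more reliable ωB97M-V/def2-TZVP gives this step an electronic barrier of 33.3 kcal/mol.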